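Look at the step as drawn: `CC(=O)OC[C:8](=[CH2:3])[N-:6][N+:7]#[C:4]C>>CC(=O)OC[C:8]1=[N:6][N:7]=[C:4](C)[CH2:3]1`. Start with the neighbours of the reacting atoms. C4 carries a methyl group and is tied to N7 by a triple bond. N7 bears the formal positive charge, and its neighbour N6 bears the formal negative charge. N6 is bonded to C8, and C8 holds two carbon groups: the methylene end C3, joined by a double bond, and a methylene group that leads through oxygen to the ester group. What has to happen? C4 and C3 stand at the two ends of a chain of five atoms. C4-C3 forms, and the ring closes. On the product side, C8-C3 drops to a single bond, C4-N7 drops to a double bond and N6-C8 rises to a double bond. The product has a five-membered ring.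

The step drawn here, read from left to right, is a 1,5-electrocyclisation of an N-vinyl nitrile imine.

Three questions are open. How high is the barrier? From which zero do you count it? And what happens to the number when you keep the geometries and change the level? You need a convention before any number. Energies are given in electronic energy at ωB97M-V/def2-TZVP//B3LYP-D3(BJ)/def2-SVP in the gas phase, unless something else is named, and a barrier is counted from the reactant at its lowest located minimum.

So how high? The ring closure faces a 14.7 kcal/mol barrier in electronic energy above the reactant at its lowest located minimum at ωB97M-V/def2-TZVP//B3LYP-D3(BJ)/def2-SVP in the gas phase.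

Now move the zero. The path has a minimum at its reactant end, and that minimum is a starting point of its own. What do you get from there? You get a 13.9 kcal/mol barrier in electronic energy above the minimum at the reactant end of the path at ωB97M-V/def2-TZVP//B3LYP-D3(BJ)/def2-SVP in the gas phase.

Next, the level. Keep the geometries as they are and change only the method behind the electronic energy. What does each level give? On the geometries optimised at B3LYP-D3(BJ)/def2-SVP, the saddle point's and those of the minima on both sides, the barrier in electronic energy above the reactant at its lowest located minimum in the gas phase comes to 18.8 kcal/mol at B3LYP-D3(BJ)/def2-SVP, 16.9 kcal/mol at B3LYP-D3(BJ)/6-31G(d), 15.9 kcal/mol at ωB97X-D/6-311+G(d,p), 16.6 kcal/mol at ωB97X-D/def2-TZVP and 14.7 kcal/mol at ωB97M-V/def2-TZVP.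

Now set these against the level of the geometries themselves, your reference here. Take three of them in turn. Set against B3LYP-D3(BJ)/def2-SVP, B3LYP-D3(BJ)/6-31G(d)//B3LYP-D3(BJ)/def2-SVP lowers the barrier, counted from the reactant at its lowest located minimum, by 1.9 kcal/mol, both in electronic energy in the gas phase. Next, set against B3LYP-D3(BJ)/def2-SVP, ωB97X-D/6-311+G(d,p)//B3LYP-D3(BJ)/def2-SVP lowers the barrier, counted from the reactant at its lowest located minimum, by 2.9 kcal/mol, both in electronic energy in the gas phase. And set against B3LYP-D3(BJ)/def2-SVP, ωB97X-D/def2-TZVP//B3LYP-D3(BJ)/def2-SVP lowers the barrier, counted from the reactant at its lowest located minimum, by 2.2 kcal/mol, both in electronic energy in the gas phase.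

Last, where does the step lead? The step shows a -40.3 kcal/mol reaction energy in electronic energy between the minima at the two ends of the path at B3LYP-D3(BJ)/def2-SVP in the gas phase. The ring closure shows a -51.3 kcal/mol reaction energy in electronic energy between the minima at the two ends of the path at ωB97M-V/def2-TZVP//B3LYP-D3(BJ)/def2-SVP in the gas phase.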